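The path starts at the reactant end, where no bond joins the two molecules on the left of this equation and every bond stands as drawn: `C/[C:1](C1OCCO1)=[S+:6]\[O-:9].C[C:4]#[CH:5]>>C[C@:1]1(C2OCCO2)[S:6][O:9][CH:5]=[C:4]1C`. The step drawn here, read from left to right, is a 1,3-dipolar cycloaddition of a sulfine (a thiocarbonyl oxide) to an alkyne.

In the sulfine, C1 carries a methyl group and a five-membered ring with two oxygen atoms, and it is joined by a double bond to S6. S6 bears the positive formal charge, and O9, attached to S6, bears the negative one. In the alkyne, C4 carries a methyl group, C5 carries a hydrogen, and C4-C5 is drawn as a triple bond.

On the right of the equation, two bonds form: C1-C4 and O9-C5. C1 thus meets the alkyne carbon with the methyl group, and O9 meets the carbon with the hydrogen. The new five-membered ring holds C1, S6, O9, C5 and C4. In the same step C1-S6 drops to a single bond, C4-C5 is drawn double, and S6 and O9 carry no formal charge. S6-O9 is drawn single on both sides. C1 now bears four different groups: its methyl group, its ring with two oxygen atoms, S6 and C4.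

From here on, energies are given in electronic energy at B3LYP-D3(BJ)/def2-SVP in the gas phase, unless something else is named, and a barrier is counted from the complex of the two partners. Likewise, by bond order is meant the Wiberg bond order in the IAO basis, by charge the IAO charge. How far apart are C1 and C4, and O9 and C5, on the way up to the transition state? At 25% of the stretch of the path in which the bonds change the electronic energy at B3LYP-D3(BJ)/def2-SVP in the gas phase is 20.6 kcal/mol above the complex of the two partners, with C1-C4 at 2.40 Å (bond order 0.18), O9-C5 at 2.26 Å (0.18).

Where does the transition state lie? The transition state comes at 39% of the stretch of the path in which the bonds change, and judged by how far the bond changes have come, the transition state is early.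

How high is that saddle point? The calculation finds a barrier in electronic energy above the complex of the two partners at B3LYP-D3(BJ)/def2-SVP in the gas phase that comes to 23.3 kcal/mol. Beside it stands a barrier in electronic energy above the complex of the two partners at ωB97M-V/def2-TZVP//B3LYP-D3(BJ)/def2-SVP in the gas phase that comes to 31.3 kcal/mol. The path runs in one stage.

Beyond the transition state, how far apart are C1 and C4, and O9 and C5? At 97% of the stretch of the path in which the bonds change the electronic energy at B3LYP-D3(BJ)/def2-SVP in the gas phase is 35.0 kcal/mol below the complex of the two partners, with C1-C4 at 1.64 Å (bond order 0.93), O9-C5 at 1.44 Å (1.00). The point at 97% of that stretch is not the path's end: its energy stands 19.3 kcal/mol above the minimum at the product end of the path. The calculation gives a reaction energy in electronic energy between the minima at the two ends of the path at B3LYP-D3(BJ)/def2-SVP in the gas phase that comes to -54.3 kcal/mol. A basis as small as def2-SVP describes oxidised sulfur poorly. On the same geometries the more reliable ωB97M-V/def2-TZVP gives this step a reaction energy of -45.5 kcal/mol.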